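`FC(F)[C@@H:7]1[CH:9]=[CH:8][CH2:5]1`

Which bonds have to be made and broken among C7, C9, C8 and C5 when you go from left to right in `FC(F)[C@@H:7]1[CH:9]=[CH:8][CH2:5]1>>FC(F)/[CH:7]=[CH:9]/[CH:8]=[CH2:5]`? As drawn, from left to right, this step is an electrocyclic ring opening of a cyclobutene.

Let us read the left side atom by atom. The reactant holds a ring of four carbon atoms with one double bond in it. Walk round that ring with me: C7 is joined to C9 by a single bond, C9 to C8 by the double bond, C8 to C5 by a single bond, and C5 back to C7 by a single bond. What do you find on the right side? An open chain of the same four atoms in the order C7, C9, C8, C5, with a double bond between C7 and C9 and another between C8 and C5. In the product, the double bond between C7 and C9 is drawn trans.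

So what has to change? C7-C5 breaks, and it is the one bond lost in this step. C7-C9 rises to a double bond. C8-C5 rises to a double bond. C9-C8 drops to a single bond. Does any bond form between two atoms that are unbonded on the left? None does. Reactant and product are isomers, and the product is a diene.

Now, what do the reacting atoms carry? C7 bears a difluoromethyl group and one hydrogen, and in the reactant it is a stereocentre as drawn. In the product, C7 bears the same group and the same hydrogen, but it is no longer a stereocentre. Notice where the fluorine atoms stand: both sit on the carbon of that group, next to C7, and neither sits on a reacting atom. C9 and C8 carry one hydrogen each. And C5? It carries two hydrogens and no other group, as a methylene in the ring on the left and a methylene end of the chain on the right.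

How far a bond has come means the share that it has made of its change in Wiberg bond order between the path's two ends; energies are electronic, at B3LYP-D3(BJ)/def2-SVP, in the gas phase, counted from the minimum at the reactant end of the path. This step's barrier is 35.3 kcal/mol and its reaction energy -7.9 kcal/mol. At the saddle point C7-C5 measures 2.15 Å (bond order 0.59). 44%: so far the breaking bond has come at the saddle point; over 210 steps of the class, computed alike, the median is 45%, and the middle eight tenths run from 41% to 49%: this step lies inside that span. Up to a reaction energy of -9.5 kcal/mol, their median, these steps make up the more downhill half, with saddle points at a median of 46%; the other half at 43%: in this class the two halves do not part clearly; this step is of the less downhill half. The 87 classes computed alike, cut in three by their median reaction energies: in the most downhill third (-107.9 kcal/mol to -31.5 kcal/mol) the classes' saddle points lie at a median of 27%, in the middle third at 39%, in the third at the uphill end (-9.5 kcal/mol to +39.7 kcal/mol) at 51%; this step's class, at -9.5 kcal/mol, is of the last third; for related steps textbooks know this direction, the more downhill the earlier the saddle point, as the Hammond postulate.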